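`COC(OC)[C:3]#[C:8][CH2:7][O:9][C:6](OC)=[CH2:1]`

Two bonds carry this whole case: C1-C3 has to be made and O9-C7 has to be broken, and you can find both in the reaction as drawn, `COC(OC)[C:3]#[C:8][CH2:7][O:9][C:6](OC)=[CH2:1]>>COC(OC)[C:3]([CH2:1][C:6](OC)=[O:9])=[C:8]=[CH2:7]`. As drawn, from left to right, this step is a propargyl Claisen-type [3,3]-sigmatropic rearrangement to an allene.

Start on the left side and walk along the chain with me. C1 is a terminal methylene carbon, doubly bonded to C6. C6 carries a methoxy group and is also bonded to O9. From O9 you go on to C7, a methylene carbon, and from C7 to C8. C8 is triply bonded to C3, and C3 carries the dimethoxymethyl group. So the chain reads C1, C6, O9, C7, C8, C3, and its two ends are the atoms that have to join.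

Now the right side. C1 is bonded to C3, C6 and O9 belong to the carbonyl of an ester group, and C3, C8 and C7 form the allene. You have one molecule on each side, so nothing enters or leaves: the atoms only change partners. The dimethoxymethyl group stays on C3 and the methoxy group stays on C6.

Compare the two sides and you see what else the drawing demands. C6-O9 rises to a double bond. C1-C6 drops to a single bond. C7-C8 rises to a double bond. C8-C3, triple on the left, is double on the right. At the transition state the reacting atoms form a ring of six atoms.

You need two conventions from here on. Unless the sentence names something else, read every energy as electronic energy at B3LYP-D3(BJ)/def2-SVP in the gas phase and every barrier as measured from the minimum at the reactant end of the path. By bond order is meant the Wiberg bond order in the IAO basis.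

One thing about the path as a whole comes as a plain statement. The path runs in one stage. Positions are counted along the stretch in which the bonds change, and that stretch is a part of the whole path.

Keep your eye on two pairs of atoms, C1 with C3 and O9 with C7. In the calculation, once 4% of the stretch of the path in which the bonds change lies behind, the electronic energy at B3LYP-D3(BJ)/def2-SVP in the gas phase has come to 9.6 kcal/mol above the minimum at the reactant end of the path; C1-C3 measures 2.68 Å (bond order 0.05), O9-C7 measures 1.48 Å (0.86).

Where does the transition state lie? As computed, the transition state comes at 36% of the stretch of the path in which the bonds change.

And how far have C1-C3 and O9-C7 come there, by bond order? The two forming and breaking bonds have made 30% of their change in bond order at the transition state, on average: by that measure (under 40% early, over 60% late) it is early; where it lies on the way, in per cent of the stretch, is another measure.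

How high is the transition state? The calculation gives a barrier of 15.4 kcal/mol in electronic energy above the minimum at the reactant end of the path at B3LYP-D3(BJ)/def2-SVP in the gas phase. Right beside it stands a barrier of 20.3 kcal/mol in electronic energy above the minimum at the reactant end of the path at ωB97M-V/def2-TZVP//B3LYP-D3(BJ)/def2-SVP in the gas phase.

Now step beyond the transition state and look again at the same pairs, C1 with C3 and O9 with C7. On the computed path, once 76% of the stretch of the path in which the bonds change lies behind, the electronic energy at B3LYP-D3(BJ)/def2-SVP in the gas phase has come to 9.9 kcal/mol below the minimum at the reactant end of the path; C1-C3 measures 1.77 Å (bond order 0.81), O9-C7 measures 2.08 Å (0.14).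

The path goes on beyond the point at 76% of that stretch: the energy there is still 35.0 kcal/mol above the minimum at the product end of the path. For the step as a whole, the calculation finds a reaction energy of -44.9 kcal/mol in electronic energy between the minima at the two ends of the path at B3LYP-D3(BJ)/def2-SVP in the gas phase.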